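Which groups sit on or next to the reacting atoms of `N#CC[C@@H:8]1[CH:2]=[CH:3][CH2:1][N:6]=[N:5]1>>N#CC/[CH:8]=[CH:2]/[CH:3]=[CH2:1].[N:6]#[N:5]`?

As drawn, from left to right, this step is a retro-Diels-Alder loss of dinitrogen from a 3,6-dihydropyridazine to a diene.

C8 carries a cyanomethyl group and one hydrogen and is a stereocentre; its ring neighbours are N5 and C2. C1 is a methylene carbon between N6 and C3. The ring has six atoms, with N6-N5 and C2-C3 drawn as double bonds.

Which bonds change? C8-N5 and C1-N6 break, and N5 and N6 leave as dinitrogen, in which N6-N5 rises to a triple bond. C2-C3 drops to a single bond. C8-C2 rises to a double bond, and C3-C1 rises to a double bond.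

What does the diene carry? C8 is now an alkene carbon bearing the cyanomethyl group, drawn trans to C3 across C8-C2, and C1 is the methylene end.

As its zero a barrier has the reactant at its lowest located minimum; the structures are the gas-phase ones throughout, and a solvent model is laid on them in single-point calculations; the barriers told here are electronic energies, all at B3LYP-D3(BJ)/def2-SVP.

For this step a barrier of 9.4 kcal/mol in the gas phase stands beside one of 10.2 kcal/mol in a conductor-like polarizable continuum model of toluene: the change of medium shifts the barrier by +0.8 kcal/mol.

With 345 steps of this class counted, the shift of the barrier has +1.0 kcal/mol as its median and +0.5 kcal/mol to +1.2 kcal/mol as the span of eight in ten; this step belongs to those counted and lies within that span.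

With a further step of the class in view, add 1.0 kcal/mol to its barrier in the gas phase to estimate the one in the conductor-like model of toluene; that estimate has a margin of 0.5 kcal/mol (so far does the span reach from its median); the margin speaks of the shift alone and leaves open whether the continuum model is right.

For the step at hand, 9.4 kcal/mol plus 1.0 kcal/mol gives 10.4 kcal/mol; computed in the conductor-like model of toluene, the barrier is 10.2 kcal/mol; the gap, 0.2 kcal/mol, lies inside the margin; the barrier in the gas phase, left as it is, lies 0.8 kcal/mol from the value computed in the conductor-like model of toluene.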